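On seeing `c1(Cl)c(Cl)c(c(Cl)c(Cl)c1Oc1c(Cl)c(c(c(Cl)c1Oc1[c:8]([O-:3])c(Cl)c(c(OC)c1Cl)Cl)Cl)OC)OC.c1c(ccc(c1)F)[CH2:2][Br:7]>>Clc1c(c(OC)c(Cl)c([c:8]1[O:3][CH2:2]c1ccc(cc1)F)Oc1c(Oc2c(Cl)c(c(c(Cl)c2Cl)OC)Cl)c(c(c(c1Cl)Cl)OC)Cl)Cl.[Br-:7]`, the forecaster reasoned that O3 would attack C2 opposite the leaving bromide. The change drawn is a substitution of halide by an aryloxide. The substrate is the aryloxide on the left of the arrow, with O3 bonded to C8 of its terminal ring. The fluorobenzyl bromide is its partner, with Br7 on the methylene carbon C2. As drawn, O3-C2 forms and C2-Br7 breaks.

The forecaster judged the nucleophile to be weak for an anion. It reasoned that the charge on O3 would be spread into a ring carrying chlorine atoms and an aryloxy group. The flanking chlorine and aryloxy group should also impede the approach a little. These features were expected to raise the barrier and to give substantial stretching of the carbon-bromine bond. The forecaster argued that the electrophile would partly offset this effect. An unhindered benzylic carbon and a good leaving group should help the displacement. The forecaster also reasoned that the two bound partners would give up some of their binding on reaching the reactive alignment. It concluded that the barrier would be higher than for a strongly basic alkoxide. The forming carbon-oxygen bond should stay well above its final length at the transition state. The forecaster pictured a fairly loose geometry there.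

Energies and structures were computed with the neural network potential OrbMol v2. Counting starts at the partners' complex, in gas-phase electronic energy, save where noted. This step has a 19.4 kcal/mol barrier. The blind forecast of 15.0 kcal/mol for the barrier came out 4.4 kcal/mol too low. The path began from one starting conformer.

Next comes the electronic picture of the saddle point. GFN2-xTB provided the Wiberg bond orders and the charges. The transition state shows O3-C2 with a bond order of 0.27 in the transition state, C2-Br7 with a bond order of 0.51 and C8-O3 with a bond order of 1.32. Between the two partners, the substrate has given up charge at the saddle point, and the fluorobenzyl bromide has taken up charge at the transition state.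

The geometry of the forming bond is the next question. In the product the computation yields O3-C2 at 1.45 Å in the path's last minimum, and the saddle point shows O3-C2 measuring 2.03 Å in the transition state. The forecast of 1.98 Å for O3-C2 ended up 0.05 Å too short. The breaking bond remains. The reactant has C2-Br7 measuring 1.97 Å at the path's start, and the optimised saddle point has C2-Br7 at 2.49 Å at the transition state. The guess of 2.38 Å for C2-Br7 ended up 0.11 Å too short. The potential aims to copy ωB97M-V with def2-TZVPD.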